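`Fc1ccc([C:8]2=[C:10](Cl)[C:1](=[O:6])[C:5](=[O:3])[O:7]2)cc1`

What happens to the loss of carbon monoxide from this ring when the 4-fluorophenyl group on C8 is replaced by a trifluoromethoxy group?

Let us start with the drawing. The 4-fluorophenyl member `[O:3]=[C:5]1[O:7][C:8](c2ccc(F)cc2)=[C:10](Cl)[C:1]1=[O:6]` is a five-membered ring. Going round it, C8 and C10 share a double bond, C10 carries a chlorine, C1 and C5 each carry a carbonyl oxygen, and O7 links C5 back to C8. The 4-fluorophenyl group sits on C8, and the trifluoromethoxy member `[O:3]=[C:5]1[O:7][C:8](OC(F)(F)F)=[C:10](Cl)[C:1]1=[O:6]` has its trifluoromethoxy group in that same place, with everything else unchanged. O7-C5 and C5-C1 break, and C5 leaves with O3 as carbon monoxide. C5-O3 rises to a triple bond, O7-C8 rises to a double bond, C10-C8 drops to a single bond and C1-C10 rises to a double bond, which leaves a ketene on the open chain. So the changed group stands directly on an atom whose bonds change.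

A forecaster reasoned from the structures that the aryl ring would stay conjugated through the opening and would spread the shifting charge over its pi system. It reasoned that the oxygen of the trifluoromethoxy group would be a very poor donor, with the trifluoromethyl group draining its lone pairs. C8 would be turning into an electron-poor carbonyl carbon, and that group should make this development costlier. The forecaster expected the 4-fluorophenyl member to have the lower barrier, and it guessed a definite gap in its favour.

The level is ωB97M-V/def2-TZVP//B3LYP-D3(BJ)/def2-SVP in the gas phase and the energies are given in electronic energy, unless something else is named; a barrier is counted from the reactant at its lowest located minimum. The blind forecast that the 4-fluorophenyl member would have the lower barrier does not hold: the barrier in electronic energy above the reactant at its lowest located minimum at ωB97M-V/def2-TZVP//B3LYP-D3(BJ)/def2-SVP in the gas phase for the 4-fluorophenyl member, 33.0 kcal/mol, is higher than that for the trifluoromethoxy member, 17.3 kcal/mol. On the size of the difference, the blind forecast of 2.0 kcal/mol for the gap by which the 4-fluorophenyl member would lie below the other, both barriers taken in electronic energy above the reactant at its lowest located minimum at ωB97M-V/def2-TZVP//B3LYP-D3(BJ)/def2-SVP in the gas phase, came out 17.7 kcal/mol too large. In the calculation, the barrier in electronic energy above the reactant at its lowest located minimum at ωB97M-V/def2-TZVP//B3LYP-D3(BJ)/def2-SVP in the gas phase of the trifluoromethoxy member lies 15.7 kcal/mol below that of the 4-fluorophenyl member.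

Now look at each transition state. The bond orders are of Wiberg's kind, in the IAO basis and the charges are IAO charges, at B3LYP-D3(BJ)/def2-SVP. O7 stands between C8 and C5. The bond to ask about next is O7-C5, and then C5-C1. O7-C5 is further along than C5-C1 at the transition state of the 4-fluorophenyl member, and O7-C5 is further along than C5-C1 at the transition state of the trifluoromethoxy member. The mean share of their change in bond order that the two breaking bonds have made at the transition state of the trifluoromethoxy member, 68%, is smaller than that at the transition state of the 4-fluorophenyl member, 74%. The transition state is late in both members. As for how evenly the bonds change, the synchronicity at the transition state of the 4-fluorophenyl member, 0.89, is larger than that at the transition state of the trifluoromethoxy member, 0.77. The step ends at carbon monoxide and the open ketene, and the reaction energy in electronic energy between the separate, relaxed molecules of the two sides at ωB97M-V/def2-TZVP//B3LYP-D3(BJ)/def2-SVP in the gas phase for the 4-fluorophenyl member, 20.5 kcal/mol, is higher than that for the trifluoromethoxy member, 3.4 kcal/mol.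

Turn to the charges, atom by atom, starting at the ring oxygen. The charge on O7 at the transition state of the 4-fluorophenyl member, -0.42 e, and that at the transition state of the trifluoromethoxy member, -0.43 e, are about the same. For the carbon that keeps its oxygen O6, the charge on C1 at the transition state of the 4-fluorophenyl member, 0.43 e, is more positive than that at the transition state of the trifluoromethoxy member, 0.40 e. And for the carbon that leaves, the charge on C5 at the transition state of the trifluoromethoxy member, 0.32 e, is more positive than that at the transition state of the 4-fluorophenyl member, 0.26 e.

Does the charge on C5 go with the barrier in this pair?

In this pair the lower barrier in electronic energy above the reactant at its lowest located minimum at ωB97M-V/def2-TZVP//B3LYP-D3(BJ)/def2-SVP in the gas phase goes with the more positive charge on C5 at the transition state.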